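In `CC(C)(C)/[N:6]=[C:9](\C)[N:8]=[N+:5]=[N-:1]>>CC(C)(C)[n:6]1[c:9](C)[n:8][n:5][n:1]1`, which bonds have to be made and broken, and how high is the barrier?

Start with the list of changes. One bond has to be made, N6-N1, and no bond has to break outright. The rest is a change of order along bonds that are already there: the order of C9-N8 goes up, and the orders of N6-C9 and N5-N1 go down.

Now read the left side atom by atom. N6 carries the tert-butyl group and is joined to C9 by a double bond. C9 carries the methyl group and is joined to N8 by a single bond. N8 begins the azide group: it is double-bonded to N5, and N5 is double-bonded to N1. As drawn, N5 bears a formal plus charge and N1 a formal minus charge, and the molecule as a whole is neutral. So the atoms N6, C9, N8, N5 and N1 make up an open chain of five, and the two ends of that chain, N6 and N1, have no bond between them.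

Then read the right side, `C[c:9]1[n:8][n:5][n:1][n:6]1C(C)(C)C`. The same five atoms now form a five-membered ring, a tetrazole with four nitrogens and one carbon, and the drawing carries no formal charges. Count the neighbours of N1: on the left it has N5 alone, on the right it has N5 and N6. N5 keeps N8 and N1 as its neighbours, and C9 keeps N6, N8 and the methyl group. The tert-butyl group stays on N6, and neither it nor the methyl group has a bond on the list of changes. One molecule goes in and one comes out, and the two are isomers.

Each number in a solvent rests on single points at the gas-phase geometries, in electronic energy at B3LYP-D3(BJ)/def2-SVP, and is set against the gas phase; the barrier is counted from the minimum at the reactant end of the path; up to 0.5 kcal/mol counts as about the same. The calculation finds a barrier of 11.6 kcal/mol in the gas phase. For acetonitrile, the conductor-like model lowers the barrier by 0.9 kcal/mol; SMD lowers it by 1.6 kcal/mol. For toluene, the conductor-like model lowers the barrier by 0.5 kcal/mol; SMD lowers it by 1.0 kcal/mol: the first counts as about the same as in the gas phase. In the conductor-like model the barrier comes out about the same in acetonitrile and in toluene: 0.4 kcal/mol apart. By charge is meant the IAO charge. The labelled atoms are N6, C9, N8, N5 and N1 of the chain as drawn, and at them N6-N1 forms while C9-N8, N6-C9 and N5-N1 change order. At the transition state the labelled atoms bear 0.25 e less charge, signs aside, than at the reactant end of the path. Of every 100 steps computed alike whose labelled atoms bear over 0.10 e less charge, signs aside, at the transition state, acetonitrile in the conductor-like model lowers the barrier in 31, leaves it about the same in 36 and raises it in 33: this step is one of the 31 with the lower barrier; in SMD acetonitrile lowers this step's barrier.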